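`CC(C)(C)[C:4]1=[C:5](c2ccco2)[C:7](=[O:2])[C:6](=[O:1])[O:9]1>>CC(C)(C)[C:4]([C:5](c1ccco1)=[C:7]=[O:2])=[O:9].[C-:6]#[O+:1]`

`CC(=O)[C:5]1=[C:4](C(C)(C)C)[O:9][C:6](=[O:1])[C:7]1=[O:2]>>CC(=O)[C:5]([C:4](C(C)(C)C)=[O:9])=[C:7]=[O:2].[C-:6]#[O+:1]`

One class holds both reactions shown: taken from left to right as drawn, either one is a loss of carbon monoxide from a furan-2,3-dione to an alpha-oxoketene.

One group separates the two structures: C5 carries a 2-furyl ring in the 2-furyl member and an acetyl group in the acetyl member. The 2-furyl ring is attached through the carbon next to its ring oxygen, the acetyl group through its carbonyl carbon.

For both members, the left-hand side is one molecule, a furan-2,3-dione. Its five-membered ring runs through C4, C5, C7, C6 and O9, with a double bond between C4 and C5, O2 on C7 and O1 on C6. The right-hand side is two molecules. One is the open-chain alpha-oxoketene, with O9 on C4 as a ketone oxygen and C7 and O2 as the ketene end. The other is carbon monoxide, made up of C6 and O1.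

Two ring bonds are gone on the right: O9-C6 breaks and C6-C7 breaks. O9-C4 rises to a double bond, C7-C5 rises to a double bond, and C6-O1 rises to a triple bond. C5-C4 drops to a single bond.

The changed group therefore sits directly on an atom whose bonds change. On the left-hand side, C5 is the ring carbon between C4 and C7. On the right-hand side, C5 is the chain carbon between the ketone carbon C4 and the ketene carbon C7, and the group is still attached there.

Reactants and products keep the structures optimised at B3LYP-D3(BJ)/def2-SVP, at whichever level their energy is computed; lower means more negative or less positive, and a lower member is named only where the two differ by more than 1.0 kcal/mol; both reaction energies are defined alike: the difference between the separate, relaxed molecules of the two sides, with the left-hand side subtracted; only the level changes; the reaction energies stay electronic and in the gas phase.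

For the reaction energy at M06-2X/def2-TZVP the calculation returns 15.5 kcal/mol for the 2-furyl member and 12.1 kcal/mol for the acetyl member; the two differ by 3.4 kcal/mol, with the acetyl member the lower.

The 2-furyl member has a reaction energy of 16.0 kcal/mol at ωB97M-V/def2-TZVP, the acetyl member one of 12.4 kcal/mol, so that the acetyl member lies 3.6 kcal/mol lower.

Subtracting the 2-furyl member's reaction energy from the acetyl member's gives the energy of a formal exchange: the acetyl member's reaction forwards, the 2-furyl member's backwards.

Putting ωB97M-V/def2-TZVP in place of M06-2X/def2-TZVP shifts the 2-furyl member's reaction energy by +0.5 kcal/mol and the acetyl member's by +0.3 kcal/mol; the difference between the two changes by 0.2 kcal/mol, from -3.4 kcal/mol to -3.6 kcal/mol.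

Within the class (345 counted pairs from 238 reactions), 0.2 kcal/mol is the median size of a difference's change, 0.6 kcal/mol that of a reaction energy's shift; in eight pairs out of ten the change is 0.7 kcal/mol or less; a lower member is named at M06-2X/def2-TZVP in 197 pairs; at ωB97M-V/def2-TZVP that member stays lower in 184, gives way in none, and the call is too close in 13; this pair was itself counted.

Looking ahead to the next pair of this class, no correction is applied: the difference at M06-2X/def2-TZVP is taken over at ωB97M-V/def2-TZVP, and eight times out of ten that misses by 0.7 kcal/mol or less; of the 197 ranked pairs the ranking survives in 184; single reaction energies are shifted at least twice as much, 0.6 kcal/mol against 0.2 kcal/mol in the median; what is measured is the change of level, not the error of either level.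

This pair's own difference changes by 0.2 kcal/mol between the two settings, within the rule's 0.7 kcal/mol; at M06-2X/def2-TZVP as at ωB97M-V/def2-TZVP, the lower reaction energy belongs to the acetyl member.

How often such an estimate holds was counted on some computed cases of the class; for further cases it may hold less often.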